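The bonds to be made in `[CH:3]#[N+:8][NH-:2].Cc1ccc([C:5]#[C:7]C)cc1>>Cc1ccc(-[c:5]2[cH:3][n:8][nH:2][c:7]2C)cc1` are C3-C5 and N2-C7, and no bond has to be broken outright. As drawn, from left to right, this step is a 1,3-dipolar cycloaddition of a nitrile imine to an alkyne. The nitrile imine is a three-atom unit: C3 carries one hydrogen and a triple bond to N8, N8 carries the formal positive charge, and N2, joined to N8 by a single bond, carries one hydrogen and the formal negative charge. The alkyne has two different ends: C5 bears a para-tolyl group and C7 bears a methyl group. C3, the carbon end of the nitrile imine, bonds to C5, the aryl-bearing alkyne carbon. N2, the nitrogen end, bonds to C7, the methyl-bearing alkyne carbon. C3-N8 and C5-C7, each a triple bond in its reactant, become bonds of the new ring. The product is a pyrazole, a five-membered ring closed by the two new bonds, and N8 and N2 carry no formal charge in it. Both barriers are electronic energies in the gas phase, counted from the complex of the two partners, on geometries from B3LYP-D3(BJ)/def2-SVP. Between B3LYP-D3(BJ)/def2-SVP and ωB97M-V/def2-TZVP this step's barrier moves by +0.8 kcal/mol: from 15.3 kcal/mol to 16.1 kcal/mol. The median move among 121 steps of its class computed alike is +1.7 kcal/mol; eight of ten of those steps lie between +0.7 kcal/mol and +2.5 kcal/mol: this step lies inside that span. Take what B3LYP-D3(BJ)/def2-SVP gives for the barrier of a next step computed alike, add the class's median, and the result estimates the ωB97M-V/def2-TZVP barrier within an allowance of 1.0 kcal/mol: of the steps counted, eight of ten or more bear that out. Before anything is added, this step's two barriers stand 0.8 kcal/mol apart; the sum with the median is 17.0 kcal/mol, 0.9 kcal/mol the distance left: within the allowance; for this one step adding the median widens the miss. None of the 121 steps counted is this step.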